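I start with what the forecaster could see. It had the two drawn structures, the list of bonds that change, the method and the medium. It had no number from the calculation.

I read the structures myself. The reactant is `[H]/N=[C:3](\N)[CH2:8]/[CH:4]=[N+:6](/N)[N-:1]C`. C3 carries an imine nitrogen and an amino group, and it is bonded to the methylene C8. C8 is bonded to C4. C4 is drawn with a double bond to N6, which bears a formal positive charge and an amino group. N6 is bonded to N1, which bears a formal negative charge and a methyl group. The product is `[H]/N=[C:3](\N)[N:1](C)[N:6](N)[CH:4]=[CH2:8]`. There the formal charges are gone. N1-C3 forms. C3-C8 breaks. C4 and C8 are drawn as a terminal double bond, and C4-N6 drops to a single bond.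

Now the forecast. The forecaster pictured one cyclic transition state in which C3 would bridge C8 and N1. It reasoned that N1 should begin to attack C3 while the old bond to C8 was still only stretching. The forecaster expected the new bond to be the longer of the two at the saddle point. It thought that the bridging geometry would be costly, and that the amidine conjugation would be partly lost during the shift. The forecaster concluded that the barrier would be high but passable. It guessed a central transition state.

I turn to the calculation, geometry before energy. The optimised saddle point has a single imaginary frequency of 389i cm-1. What moves in that mode? Of the stretching of the two forming and breaking bonds in the imaginary mode, N1-C3 makes up 54%. I take the new bond next. The saddle point shows N1-C3 at 1.70 Å at the transition state. The forecast of 2.20 Å for N1-C3 was 0.50 Å too long. For reference, the finished bond is N1-C3 at 1.40 Å at the product end of the path.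

Now the old bond. It starts as C3-C8 at 1.53 Å at the reactant end of the path. At the top of the path I find C3-C8 at 1.71 Å at the transition state. On this distance, the forecast of 2.05 Å for C3-C8 was 0.34 Å too long.

How far have the bonds come? I need a definition: by bond order is meant the Wiberg bond order in the IAO basis, by charge the IAO charge, at B3LYP-D3(BJ)/def2-SVP. The analysis has N1-C3 with a bond order of 0.65 at the transition state and C3-C8 with a bond order of 0.71. In terms of progress, N1-C3 has covered 60% of the way to its product bond order. C3-C8 has covered 25% of the way to its product bond order. On average the two forming and breaking bonds stand at 43% of their change in bond order. As for where the saddle point lies on the path, the blind forecast that the transition state would be central holds: this is a central transition state.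

The neighbouring bonds go with it. I note N6-N1 with a bond order of 1.05 at the transition state and C4-C8 with a bond order of 1.20.

Energy remains. The convention comes before any value: unless something else is named, an energy here is an electronic energy at ωB97M-V/def2-TZVP on geometries from B3LYP-D3(BJ)/def2-SVP in the gas phase, and a barrier is counted from the minimum at the reactant end of the path. The two ends of the path are linked by a reaction energy of -22.4 kcal/mol in electronic energy between the minima at the two ends of the path at ωB97M-V/def2-TZVP//B3LYP-D3(BJ)/def2-SVP in the gas phase. The climb to the saddle point comes out as a barrier of 37.0 kcal/mol in electronic energy above the minimum at the reactant end of the path at ωB97M-V/def2-TZVP//B3LYP-D3(BJ)/def2-SVP in the gas phase. The blind forecast of 31.0 kcal/mol for the barrier in electronic energy above the minimum at the reactant end of the path at ωB97M-V/def2-TZVP//B3LYP-D3(BJ)/def2-SVP in the gas phase was 6.0 kcal/mol too low.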